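Notes to self on `[H]/N=[C:7](N)/[C:1](C[C:6](C)=[O:2])=N\[H]>>[H]/N=[C:1]1/C[C@:6]1(C)[O:2]/[C:7](N)=N/[H]`. What sits where, read off the drawing: C7 is the amidine carbon, carrying an amino group and an imine nitrogen, and in the reactant it is bonded to C1. C1 is an imine carbon and also holds a methylene group. That methylene links C1 to C6, the ketone carbon, which carries a methyl group and the carbonyl oxygen O2.

Set the reactant `[H]/N=[C:7](N)/[C:1](C[C:6](C)=[O:2])=N\[H]` beside the product `[H]/N=[C:1]1/C[C@:6]1(C)[O:2]/[C:7](N)=N/[H]`. C1-C6 forms, which closes a three-membered ring of C1, the methylene carbon and C6. C7-O2 forms, so the amidine carbon sits on oxygen in the product. C7-C1 breaks. C6-O2 drops to a single bond. The four reacting atoms C1, C6, O2 and C7 make a ring of four atoms at the transition state. Nothing leaves; the product is one molecule.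

What would one expect without any numbers? The forecaster reasoned that O2 attacks C7 as a nucleophile, and that the electrons of the loosening bond to C1 go into the attack of C1 on C6. The forecaster thought that the two nitrogens on C7 would steady positive charge building there. It reasoned that the imine nitrogen on C1 would support carbanion-like character on that carbon. On the cost side the forecaster argued that a single bond between two trigonal carbons has to be given up, and that the small ring with its exocyclic imine should be paid for in part at the saddle point, so the forecaster expected a kinetically demanding step. For the geometry the forecaster pictured C7-C1 as well stretched and further along than C1-C6, and it thought the ring-closing contact would still be long because closure depends on the loosening that enables it.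

Now the geometry. The calculation gives C1-C6 at 1.78 Å and C7-O2 at 1.96 Å and C7-C1 at 2.23 Å at the transition state. On the ring-closing distance: the forecast of 2.15 Å for C1-C6 was 0.37 Å too long. On the breaking bond: the forecast of 2.05 Å for C7-C1 was 0.18 Å too short.

How far has each bond changed? A convention to fix here: charges are IAO charges and bond orders are Wiberg bond orders in the IAO basis, at B3LYP-D3(BJ)/def2-SVP on the data set's geometries. The calculation gives a bond order of 0.51 for C1-C6 at the transition state, a bond order of 0.27 for C7-O2 and a bond order of 0.22 for C7-C1. The carbonyl bond shows a bond order of 1.21 for C6-O2. As shares of the whole change: C1-C6 has made 54% of its change in bond order, C7-O2 has made 26% of its change in bond order, and C7-C1 has made 77% of its change in bond order. For the new bond to oxygen against the breaking bond: C7-C1 is further along than C7-O2 at the transition state. Against the ring closure: at the transition state, C1-C6 is further along than C7-O2. On the two carbon-carbon bonds: the blind forecast that C7-C1 would be further along than C1-C6 at the transition state has the numbers leaning in its favour: they put C7-C1 ahead, though not by enough on every measure for a firm call. Where does the charge sit in the four-atom ring? The calculation gives C7 with a charge of 0.40 e at the transition state and O2 with a charge of -0.58 e, next to C1 with a charge of 0.03 e. On the overall position: the three forming and breaking bonds have made 52% of their change in bond order on average, and the saddle point is central.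

Only now the energies. Convention: energies are given in electronic energy at B3LYP-D3/TZVP in the gas phase, unless something else is named, and a barrier is counted from the reactant as the data set optimised it on its own. The RGD1 data set gives the energies, at B3LYP-D3/TZVP; ours, on the set's geometries, are the bond orders and charges, at B3LYP-D3(BJ)/def2-SVP; the set assigned the saddle point to this reaction with a trained classifier, and it reports no path followed from it at a DFT level. The calculation gives a barrier in electronic energy at B3LYP-D3/TZVP in the gas phase (above the reactant as the data set optimised it on its own) that comes to 106.6 kcal/mol. On the height of the barrier: the blind forecast of 58.0 kcal/mol for the barrier in electronic energy at B3LYP-D3/TZVP in the gas phase (above the reactant as the data set optimised it on its own) was 48.6 kcal/mol too low. Comparing the two sides, the calculation gives a reaction energy of 37.3 kcal/mol in electronic energy at B3LYP-D3/TZVP in the gas phase (between the molecules of the two sides, each as the data set optimised it on its own). For the way back the calculation gives a 69.3 kcal/mol reverse barrier in electronic energy at B3LYP-D3/TZVP in the gas phase (above the product as the data set optimised it on its own).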